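Student: How high is the barrier for this methoxy shift, and what does the transition state look like?

Let me begin with a forecaster who tried to answer you blind. It saw the two drawn structures, the list of bonds that change, and the method to be used. It saw no energy, no length and no bond order from the calculation.

The reactant is `COC(O)C(N)C=C=N` and the product is `[H]/N=C(/CC(N)C=O)OC`. With labels on the reacting atoms the step is `C[O:9][CH:4](C(N)[CH:6]=[C:5]=N)[OH:3]>>[H]/N=[C:5](\[O:9]C)[CH2:6]C(N)[CH:4]=[O:3]`. C4 carries both the methoxy oxygen O9 and the hydroxyl oxygen O3, and O3 carries H3. In this step C4-O9 breaks and C5-O9 forms, which moves the methoxy group to C5. O3-H3 breaks and C6-H3 forms, which moves the hydrogen to C6. The reacting atoms H3, O3, C4, O9, C5 and C6 form a ring of six atoms at the transition state.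

Now the reasoning. The forecaster pictured O3 pushing the methoxy group off C4 while C5 captures it. It expected the hydrogen to be handed to C6 in the same motion. The forecaster reasoned that the break at C4-O9 would be moderately advanced at the saddle point. It thought that O3-H3 would be stretched only a little there. The forecaster judged the driving force to be large, and it concluded that the transition state should be central. The forecaster argued that a carbon-oxygen bond would have to give way before its replacement forms, so it expected this to cost energy. It also guessed that the climb would stay below that of an unassisted collapse at C4.

Let us take the geometry before the energy. In the optimised structures the methoxy bond starts with C4-O9 at 1.41 Å at the reactant end of the path and is found with C4-O9 at 1.57 Å at the transition state. On that distance, the forecast of 1.95 Å for C4-O9 was 0.38 Å too long. The hydroxyl bond is next: the reactant has O3-H3 at 0.97 Å at the reactant end of the path, and the saddle point has O3-H3 at 1.48 Å at the transition state. The forecast of 1.20 Å for O3-H3 was 0.28 Å too short. The two new contacts appear there as C6-H3 at 1.25 Å and C5-O9 at 2.21 Å.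

How far has each bond come? A convention for that: bond orders are Wiberg bond orders in the IAO basis and charges are IAO charges, at B3LYP-D3(BJ)/def2-SVP. For the hydrogen transfer, O3-H3 stands at 68% of its change in bond order at the transition state, and C6-H3 stands at 63% of its change in bond order. For the methoxy transfer, C4-O9 stands at 27% of its change in bond order, and C5-O9 stands at 19% of its change in bond order. Regarding the sequence, along the path O3-H3 changes before C4-O9. Over the whole set, the four forming and breaking bonds have made 44% of their change in bond order on average at the transition state. As to where the saddle point lies, the blind forecast that the transition state would be central holds: the transition state is central.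

That leaves your question about the height. A word on bookkeeping: energies are given in electronic energy at ωB97M-V/def2-TZVP//B3LYP-D3(BJ)/def2-SVP in the gas phase, unless something else is named, and a barrier is counted from the minimum at the reactant end of the path. The calculation finds a -21.2 kcal/mol reaction energy in electronic energy between the minima at the two ends of the path at ωB97M-V/def2-TZVP//B3LYP-D3(BJ)/def2-SVP in the gas phase. The climb to the saddle point comes out as a 47.6 kcal/mol barrier in electronic energy above the minimum at the reactant end of the path at ωB97M-V/def2-TZVP//B3LYP-D3(BJ)/def2-SVP in the gas phase. For this energy, the blind forecast of 28.0 kcal/mol for the barrier in electronic energy above the minimum at the reactant end of the path at ωB97M-V/def2-TZVP//B3LYP-D3(BJ)/def2-SVP in the gas phase was 19.6 kcal/mol too low.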